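The question is how high the barrier of the step `COC(=O)C[N:8]=[N+:9]=[N-:1].COC(=O)C[C:7]#[CH:3]>>COC(=O)C[n:8]1[n:9][n:1][cH:3][c:7]1CC(=O)OC` is, and from what zero that barrier is counted.

Two bonds have to form, N8-C7 and N1-C3, and no bond breaks as drawn. In the azide, N8 carries the methylene of one ester arm, N9 is the central nitrogen and N1 is the terminal one. In the alkyne, C3 is the terminal carbon with its hydrogen, and C7 carries the methylene of the other ester arm. The triple bond C7-C3 and the azide link N9-N1 both end up as bonds of the new ring. The ring of the product has five members, three of them nitrogen.

The step drawn here, read from left to right, is a 1,3-dipolar cycloaddition of an azide to an alkyne.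

Three things are open. How high does the saddle point on the way to that ring lie? How far does its number move from one kind of energy to the next? And how far does it move when the zero of the count is changed?

Here the level is ωB97M-V/def2-TZVP//B3LYP-D3(BJ)/def2-SVP in the gas phase, energies are told in electronic energy and a barrier is measured from the separated molecules, save where something else is named. The calculation gives a barrier that comes to 15.6 kcal/mol above the separated molecules, in electronic energy at ωB97M-V/def2-TZVP//B3LYP-D3(BJ)/def2-SVP in the gas phase.

The first correction to the bare electronic energy is the vibrational one. Zero-point energy is the vibrational energy that a molecule keeps even in its lowest vibrational state. With that term included, the saddle point comes out at a barrier that comes to 17.0 kcal/mol above the separated molecules, in electronic energy with zero-point energy at ωB97M-V/def2-TZVP//B3LYP-D3(BJ)/def2-SVP in the gas phase.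

Thermal terms are the next thing to add. The enthalpy entry is a barrier that comes to 16.3 kcal/mol above the separated molecules, in enthalpy at ωB97M-V/def2-TZVP//B3LYP-D3(BJ)/def2-SVP in the gas phase. The barrier, counted from the separated molecules, moves by 0.7 kcal/mol when enthalpy takes the place of electronic energy at B3LYP-D3(BJ)/def2-SVP in the gas phase: the two values count as about the same.

The step to free energy brings a barrier that comes to 31.1 kcal/mol above the separated molecules, in free energy (harmonic, 1 atm) at ωB97M-V/def2-TZVP//B3LYP-D3(BJ)/def2-SVP in the gas phase. The barrier, counted from the separated molecules, rises by 15.5 kcal/mol when free energy (harmonic, 1 atm) takes the place of electronic energy at B3LYP-D3(BJ)/def2-SVP in the gas phase.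

A changed treatment of the low modes brings a barrier that comes to 31.5 kcal/mol above the separated molecules, in free energy (low modes after Grimme, 1 atm) at ωB97M-V/def2-TZVP//B3LYP-D3(BJ)/def2-SVP in the gas phase.

The standard state is the remaining choice. For the harmonic treatment, the new standard state brings a barrier that comes to 29.3 kcal/mol above the separated molecules, in free energy (harmonic, 1 M) at ωB97M-V/def2-TZVP//B3LYP-D3(BJ)/def2-SVP in the gas phase. For the low modes after Grimme, it brings a barrier that comes to 29.6 kcal/mol above the separated molecules, in free energy (low modes after Grimme, 1 M) at ωB97M-V/def2-TZVP//B3LYP-D3(BJ)/def2-SVP in the gas phase.

Up to here, every number has started from the separated molecules. The two partners also form a complex, and this minimum at the reactant end of the path is a second zero. Counted from it, the saddle point stands at a barrier that comes to 23.3 kcal/mol above the complex of the two partners, in electronic energy at ωB97M-V/def2-TZVP//B3LYP-D3(BJ)/def2-SVP in the gas phase. The same zero in free energy brings a barrier that comes to 26.4 kcal/mol above the complex of the two partners, in free energy (harmonic, 1 M) at ωB97M-V/def2-TZVP//B3LYP-D3(BJ)/def2-SVP in the gas phase. With the low modes after Grimme, the entry is a barrier that comes to 25.2 kcal/mol above the complex of the two partners, in free energy (low modes after Grimme, 1 M) at ωB97M-V/def2-TZVP//B3LYP-D3(BJ)/def2-SVP in the gas phase.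

The distance between the two zeros is the next question. Counted from the complex of the two partners the barrier in electronic energy at B3LYP-D3(BJ)/def2-SVP in the gas phase is 11.8 kcal/mol higher than counted from the separated molecules. The depth of the complex is no sharp number here: in a double-zeta basis close partners borrow each other's basis functions, and that lowers both the complex and the transition state by a few kcal/mol against the separated molecules.

Where does the step lead once the ring has closed? The path ends with a reaction energy of -69.5 kcal/mol between the minima at the two ends of the path, in electronic energy at ωB97M-V/def2-TZVP//B3LYP-D3(BJ)/def2-SVP in the gas phase. The geometry level has a reaction energy of -67.5 kcal/mol between the minima at the two ends of the path, in electronic energy at B3LYP-D3(BJ)/def2-SVP in the gas phase.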